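The bonds to be made and broken can be read from one drawing and from nowhere else: `CC(C)[C@@:5](C1CCC1)([C:1](=[O:4])[O-:10])[N+:7](=[O:2])[O-:3]>>CC(C)/[C:5](C1CCC1)=[N+:7](\[O-:2])[O-:3].[C:1](=[O:4])=[O:10]`. C1-C5 has to break, and it is the one bond drawn as lost. C5-N7 rises to a double bond, O10-C1 rises to a double bond and N7-O2 drops to a single bond, each only as far as the drawing says. Nothing new is drawn between atoms that were apart: C5-N7, O10-C1 and N7-O2 join the same atoms on both sides.

As drawn, from left to right, this step is a loss of carbon dioxide from a nitroacetate anion.

Count the neighbours of C5 on the left: C1, N7, an isopropyl group and a four-membered carbon ring. C1 carries O4 and O10, and the negative charge is drawn on O10. N7 carries O2 and O3, with a positive charge on N7 and a negative one on O3. On the right C5 has three neighbours, N7 and the same two groups; O2 and O3 are both drawn negative, and C1 stands between O4 and O10 in the carbon dioxide. The isopropyl group and the four-membered ring stay on C5 on both sides, and N7 keeps O2 and O3.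

A drawing is a claim, and a sceptic wants numbers with their terms stated. Energies are given in electronic energy at B3LYP-D3(BJ)/ma-def2-SVP (with p functions on hydrogen) in a conductor-like polarizable continuum model of water and a barrier is counted from the minimum at the reactant end of the path, unless something else is named; the geometries were optimised in that medium too. By bond order is meant the Wiberg bond order in the IAO basis, by charge the IAO charge. Along the path the bonds change in one stage.

What length and bond order does C1-C5 have on the climb? The point at 25% of the stretch of the path in which the bonds change has an electronic energy at B3LYP-D3(BJ)/ma-def2-SVP (with p functions on hydrogen) in a conductor-like polarizable continuum model of water of 4.4 kcal/mol above the minimum at the reactant end of the path, with 1.71 Å for C1-C5 (bond order 0.76).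

C1 and C5 are the atoms to keep in view. At what place on the path is C1-C5 half changed? C1-C5 is half changed at 57% of the stretch of the path in which the bonds change.

Where does the transition state lie? The transition state comes at 72% of that stretch.

How high does that saddle point stand? The calculation puts it at a 13.2 kcal/mol barrier above the minimum at the reactant end of the path, in electronic energy at B3LYP-D3(BJ)/ma-def2-SVP (with p functions on hydrogen) in a conductor-like polarizable continuum model of water. Beside it stands an 18.2 kcal/mol barrier above the minimum at the reactant end of the path, in electronic energy at ωB97M-V/def2-TZVP//B3LYP-D3(BJ)/ma-def2-SVP (with p functions on hydrogen) in a conductor-like polarizable continuum model of water.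

How far has the breaking bond come by then, and does that count as early or late? Early or late is judged here by the bond order: the breaking bond has come 73% of its way at the transition state (early under 40%, late over 60%), which makes it late; the place on the way, in per cent of the stretch, is a second measure.

O4 and O10 stay on C1 on both sides of the drawing. What remains of C1-C5 past the saddle point? The point at 95% of the stretch of the path in which the bonds change has an electronic energy at B3LYP-D3(BJ)/ma-def2-SVP (with p functions on hydrogen) in a conductor-like polarizable continuum model of water of 11.2 kcal/mol above the minimum at the reactant end of the path, with 2.58 Å for C1-C5 (bond order 0.06).

The point at 95% of that stretch is not the path's end: its energy stands 3.9 kcal/mol above the minimum at the product end of the path. The step carries a reaction energy of 7.3 kcal/mol between the minima at the two ends of the path, in electronic energy at B3LYP-D3(BJ)/ma-def2-SVP (with p functions on hydrogen) in a conductor-like polarizable continuum model of water.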